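The ring of reacting atoms at the saddle point has five members and an exo shape, and you will find all five labelled in the reaction as drawn: `CC(C)/[CH:3]=[S+:6]/[O-:8].Fc1c(F)c(F)c([CH:7]=[CH2:9])c(F)c1F>>CC(C)[C@H:3]1[S:6][O:8][C@H:7](c2c(F)c(F)c(F)c(F)c2F)[CH2:9]1`. As drawn, from left to right, this step is a 1,3-dipolar cycloaddition of a sulfine (a thiocarbonyl oxide) to an alkene. This sulfine has two forms, and this step starts from the one with the larger group on carbon across from the oxygen; its barrier and reaction energy count from that form alone.

What are you looking at on the left? The sulfine carries its dipole along C3, S6 and O8. C3 holds one hydrogen and an isopropyl group and is drawn with a double bond to S6. S6 has a formal plus charge, and O8, joined to S6 by a single bond, has a formal minus charge. And its partner? That is an alkene with a double bond between C7 and C9. C7 holds one hydrogen and the pentafluorophenyl group, a benzene ring with five fluorine atoms, and C9 is a methylene end.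

Which bonds change? Two bonds form. The methylene end C9 joins the sulfine carbon in the new bond C3-C9, and the substituted alkene carbon C7 joins the oxygen in the new bond O8-C7. C3-S6 drops to a single bond, and C9-C7 drops to a single bond.

What is new in the product? It is a saturated ring in which sulfur and oxygen are neighbours, and it carries no formal charge. C3 and C7 are now stereocentres, drawn with a defined configuration, and C9 is a methylene link between them.

The two barriers told here count from the separated molecules; in this class two molecules meet at the saddle point; all at B3LYP-D3(BJ)/def2-SVP, geometries and harmonic frequencies too, as ideal gases at 298.15 K and 1 atm each. To reach a free energy of activation the electronic barrier is corrected for zero-point energy, for thermal enthalpy and, through minus the temperature times its change, for entropy. In electronic energy the barrier is 4.6 kcal/mol, in free energy 19.2 kcal/mol: this step's correction comes to +14.6 kcal/mol. Two molecules become one unit at the saddle point, so free motion turns into vibration: the entropy term alone comes to +13.7 kcal/mol. +14.9 kcal/mol is the median correction over 491 of the class's steps, and +14.0 kcal/mol to +15.8 kcal/mol holds four in five of them; the step told here lies inside that range. An estimate for a further step of the class: its electronic barrier and 14.9 kcal/mol on top, give or take 0.9 kcal/mol; at least four counted steps in five bear that out. For this step the sum is 19.5 kcal/mol, the computed barrier 19.2 kcal/mol: a gap of 0.3 kcal/mol, inside the margin. Oxidised sulfur needs a larger basis than def2-SVP. B3LYP-D3(BJ)/def2-SVP puts this step's electronic barrier too low: on the same geometries ωB97M-V/def2-TZVP gives 16.7 kcal/mol.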